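`CC(=O)[C:7]1=[C:8](C)[CH2:4][S:5](=O)(=O)[CH2:2]1`

C4-S5, C2-S5, C4-C8, C7-C2 and C8-C7: which of these have to be made and which broken in `CC(=O)[C:7]1=[C:8](C)[CH2:4][S:5](=O)(=O)[CH2:2]1>>CC(=O)[C:7]([C:8](C)=[CH2:4])=[CH2:2].O=[S:5]=O`? As drawn, from left to right, this step is a cheletropic loss of sulfur dioxide from a 3-sulfolene to a diene.

What does the reactant hold at these atoms? The reactant `CC(=O)[C:7]1=[C:8](C)[CH2:4][S:5](=O)(=O)[CH2:2]1` is a five-membered ring, and its members in order are C7, C8, C4, S5 and C2. The one carbon-carbon double bond of the ring joins C7 and C8. C7 bears an acetyl group and C8 a methyl group, so each carbon of that double bond carries one substituent outside the ring. C2 and C4 are methylene carbons, each bearing two hydrogens and each joined to S5. S5 carries two doubly bonded oxygens, which makes it a sulfone sulfur between the two methylene carbons.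

Which bonds are lost? C4-S5 and C2-S5 break in the same step, and these are the only two bonds that tie S5 to carbon. The ring opens at sulfur on both sides, and S5 departs with its two oxygens as sulfur dioxide, `O=S=O`.

What becomes of the carbon chain C2, C7, C8, C4? Its three links are all present in the reactant, so no new connection between atoms arises. C4-C8 rises to a double bond, C7-C2 rises to a double bond, and C8-C7 drops to a single bond. The new molecule `[CH2:4]=[C:8](C)[C:7](=[CH2:2])C(C)=O` is open-chain, with C2 and C4 as methylene ends of the two new double bonds, and the acetyl group on C7 and the methyl group on C8 stay in place.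

Electronic energies in the gas phase, barriers from the reactant at its lowest located minimum; both levels on geometries from B3LYP-D3(BJ)/def2-SVP. From M06-2X/def2-TZVP to ωB97M-V/def2-TZVP this step's barrier goes from 32.5 kcal/mol to 34.8 kcal/mol: by +2.3 kcal/mol. Eight of ten of the 477 steps of its class computed alike show a move between +1.7 kcal/mol and +2.7 kcal/mol, with a median of +2.1 kcal/mol: this step lies inside that span. A next step of this class computed alike: its barrier at M06-2X/def2-TZVP plus the class's median, give or take 0.6 kcal/mol, is what to expect at ωB97M-V/def2-TZVP: it held in eight of ten or more of these steps. This step's own sum, 34.6 kcal/mol, misses its barrier at ωB97M-V/def2-TZVP by 0.2 kcal/mol: within the allowance.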